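Start with the drawing and look at what sits on the reacting atoms: `C/[CH:3]=[N+:8](/C)[O-:1].C[C:6](C1OCCO1)=[CH2:7]>>C[C@@H:3]1[N:8](C)[O:1][CH2:7][C@:6]1(C)C1OCCO1`. In the first molecule C3 carries a methyl group and one hydrogen. Its neighbour N8 carries a second methyl group and the negatively charged O1. In the second molecule C7 is a bare methylene end, while C6 carries a methyl group and a dioxolane ring. As drawn, from left to right, this step is a 1,3-dipolar cycloaddition of a nitrone to an alkene.

Which bonds have to change? C3-C6 forms and O1-C7 forms, which closes a five-membered ring. C3-N8 drops to a single bond, and C6-C7 drops to a single bond.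

What could you hope to say from this alone? The forecaster reasoned that joining C3 to so substituted a carbon as C6 would cost energy. It thought that the dioxolane ring would give the alkene little activation. It judged the methylated nitrone to be unactivated as well. The forecaster concluded that the barrier would lie somewhat above that of a simple nitrone with a terminal alkene. For the whole step, the forecaster argued that trading two pi bonds for two new sigma bonds should release energy. It expected compression around the new quaternary carbon to take back part of that gain. The forecaster concluded that the reaction would be clearly downhill.

So how high is the climb? Unless something else is named, barriers are counted from the separated molecules and given in electronic energy, in the gas phase, at ωB97M-V/def2-TZVP//B3LYP-D3(BJ)/def2-SVP. The calculation arrives at a barrier that comes to 18.0 kcal/mol in electronic energy above the separated molecules at ωB97M-V/def2-TZVP//B3LYP-D3(BJ)/def2-SVP in the gas phase. The blind forecast of 15.0 kcal/mol for the barrier in electronic energy above the separated molecules at ωB97M-V/def2-TZVP//B3LYP-D3(BJ)/def2-SVP in the gas phase came out 3.0 kcal/mol too low.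

Is that the only number you could quote? Zero-point energy is the vibrational energy that a molecule keeps even in its lowest vibrational state. With that term included, you get a barrier that comes to 19.8 kcal/mol in electronic energy with zero-point energy above the separated molecules at ωB97M-V/def2-TZVP//B3LYP-D3(BJ)/def2-SVP in the gas phase. Turn to enthalpy and you read a barrier that comes to 18.9 kcal/mol in enthalpy above the separated molecules at ωB97M-V/def2-TZVP//B3LYP-D3(BJ)/def2-SVP in the gas phase. Going from electronic energy to enthalpy at B3LYP-D3(BJ)/def2-SVP in the gas phase moves the barrier, counted from the separated molecules, by 0.9 kcal/mol: the two values count as about the same. Next comes free energy, with a barrier that comes to 33.9 kcal/mol in free energy (harmonic, 1 atm) above the separated molecules at ωB97M-V/def2-TZVP//B3LYP-D3(BJ)/def2-SVP in the gas phase. Going from electronic energy to free energy (harmonic, 1 atm) at B3LYP-D3(BJ)/def2-SVP in the gas phase raises the barrier, counted from the separated molecules, by 15.9 kcal/mol. What about the low modes? Their treatment leads to a barrier that comes to 34.0 kcal/mol in free energy (low modes after Grimme, 1 atm) above the separated molecules at ωB97M-V/def2-TZVP//B3LYP-D3(BJ)/def2-SVP in the gas phase. Now change the standard state, and the harmonic route gives a barrier that comes to 32.0 kcal/mol in free energy (harmonic, 1 M) above the separated molecules at ωB97M-V/def2-TZVP//B3LYP-D3(BJ)/def2-SVP in the gas phase. The route with low modes after Grimme gives a barrier that comes to 32.1 kcal/mol in free energy (low modes after Grimme, 1 M) above the separated molecules at ωB97M-V/def2-TZVP//B3LYP-D3(BJ)/def2-SVP in the gas phase.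

Now keep the geometries and change the level. The barrier in electronic energy above the separated molecules in the gas phase, always with the saddle point and the minima on both sides as optimised at B3LYP-D3(BJ)/def2-SVP, comes to 11.6 kcal/mol at B3LYP-D3(BJ)/def2-SVP, 22.2 kcal/mol at B3LYP/6-31G(d), 16.4 kcal/mol at M06-2X/6-311+G(d,p), 20.3 kcal/mol at ωB97X-D/def2-TZVP and 18.0 kcal/mol at ωB97M-V/def2-TZVP. Take the shifts one at a time. Going from B3LYP-D3(BJ)/def2-SVP to B3LYP/6-31G(d)//B3LYP-D3(BJ)/def2-SVP, in electronic energy in the gas phase, raises the barrier, counted from the separated molecules, by 10.6 kcal/mol. Going from B3LYP-D3(BJ)/def2-SVP to M06-2X/6-311+G(d,p)//B3LYP-D3(BJ)/def2-SVP, in electronic energy in the gas phase, raises the barrier, counted from the separated molecules, by 4.8 kcal/mol. Going from B3LYP-D3(BJ)/def2-SVP to ωB97X-D/def2-TZVP//B3LYP-D3(BJ)/def2-SVP, in electronic energy in the gas phase, raises the barrier, counted from the separated molecules, by 8.7 kcal/mol.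

And where does the step lead? The path has a reaction energy that comes to -18.1 kcal/mol in electronic energy between the minima at the two ends of the path at B3LYP-D3(BJ)/def2-SVP in the gas phase. It also has a reaction energy that comes to -22.9 kcal/mol in electronic energy between the minima at the two ends of the path at ωB97M-V/def2-TZVP//B3LYP-D3(BJ)/def2-SVP in the gas phase. The molecules have a reaction energy that comes to -30.0 kcal/mol in electronic energy between the separate, relaxed molecules of the two sides at ωB97M-V/def2-TZVP//B3LYP-D3(BJ)/def2-SVP in the gas phase. The blind forecast of -21.0 kcal/mol for the reaction energy in electronic energy between the separate, relaxed molecules of the two sides at ωB97M-V/def2-TZVP//B3LYP-D3(BJ)/def2-SVP in the gas phase came out 9.0 kcal/mol too high.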